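`O=c1o[c:6](C(F)(F)F)[cH:2][cH:9][cH:5]1.CS[C:1]#[CH:4]>>CS[C:1]1=[CH:4][C@@:6]2(C(F)(F)F)OC(=O)[C@@H:5]1[CH:9]=[CH:2]2`

`O=c1o[c:6](C(F)(F)F)[cH:2][cH:9][cH:5]1.FC(F)(F)[C:1]#[CH:4]>>O=C1O[C@:6]2(C(F)(F)F)[CH:2]=[CH:9][C@H:5]1[C:1](C(F)(F)F)=[CH:4]2`

One class holds both reactions shown: taken from left to right as drawn, either one is a Diels-Alder reaction of a 2-pyrone with an alkyne.

One group on C1 of the alkyne separates the two structures: a methylthio group in the methylthio member, a trifluoromethyl group in the trifluoromethyl member. The left-hand side of each reaction holds two separate molecules. One is the pyrone `O=c1[cH:5][cH:9][cH:2][c:6](C(F)(F)F)o1`, the same in both members, whose ring carries a trifluoromethyl group of its own on C6. The other is a terminal alkyne, `[CH:4]#[C:1]SC` in the methylthio member and `[CH:4]#[C:1]C(F)(F)F` in the trifluoromethyl member, with the triple bond C1-C4 and a hydrogen on C4. The right-hand side holds one molecule, `CS[C:1]1=[CH:4][C@:6]2(C(F)(F)F)[CH:2]=[CH:9][C@H:5]1C(=O)O2` in the methylthio member and `O=C1O[C@:6]2(C(F)(F)F)[CH:2]=[CH:9][C@H:5]1[C:1](C(F)(F)F)=[CH:4]2` in the trifluoromethyl member: a bridged bicycle with C5 and C6 as its bridgeheads. In both members two bonds form, C5-C1 and C6-C4. No pair of atoms bonded on the left-hand side is unbonded on the right-hand side. C5-C9 and C2-C6, drawn double in the pyrone, each drop to a single bond, C9-C2 rises to a double bond, and C1-C4 drops to a double bond. The group that changes sits directly on C1 on both sides, an atom whose bonds change: on an alkyne carbon on the left-hand side, and on a ring alkene carbon on the right-hand side, one bond from C4 and from C5.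

What is compared throughout is the electronic reaction energy at B3LYP-D3(BJ)/def2-SVP; two reaction energies within 1.0 kcal/mol of each other are too close to call; otherwise the more negative one is named as the lower; structures are not part of the comparison: reactants and products are the gas-phase ones in both media; both reaction energies are defined alike: the difference between the separate, relaxed molecules of the two sides, with the left-hand side subtracted.

In the gas phase the methylthio member shows a reaction energy of -42.7 kcal/mol, the trifluoromethyl member one of -45.1 kcal/mol, so that the trifluoromethyl member lies 2.4 kcal/mol lower.

For the reaction energy in a conductor-like polarizable continuum model of toluene the calculation returns -41.7 kcal/mol for the methylthio member and -44.3 kcal/mol for the trifluoromethyl member: a difference of 2.6 kcal/mol, and the trifluoromethyl member lies lower.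

Run the trifluoromethyl member's reaction forwards and the methylthio member's backwards, on paper: the energy of that exchange is the trifluoromethyl member's reaction energy less the methylthio member's.

On going from the gas phase to the conductor-like model of toluene the reaction energy of the methylthio member shifts by +1.0 kcal/mol, the one of the trifluoromethyl member by +0.8 kcal/mol; with its sign, the difference is -2.4 kcal/mol before and -2.6 kcal/mol after the change, 0.2 kcal/mol apart.

For this class the count runs over 533 pairs, which draw on 315 reactions: the median shift of a reaction energy is 1.1 kcal/mol in size, the median change of a difference 0.3 kcal/mol; eight in ten differences change by 0.5 kcal/mol or less; of 414 pairs with a lower member in the gas phase, that member is still the lower in the conductor-like model of toluene in 395, the other one in none, and the call is too close in 19; this pair is part of that count.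

If a further pair from the class is to be judged, the difference in the gas phase serves as the estimate in the conductor-like model of toluene, to within 0.5 kcal/mol eight times out of ten; of the 414 ranked pairs the ranking survives in 395; for a single reaction energy the median shift is 1.1 kcal/mol, two times the difference's 0.3 kcal/mol or more; the 0.5 kcal/mol reflects how the differences scatter, not how accurate the continuum model is.

Held against that rule, this pair's difference changes by 0.2 kcal/mol, within the rule's 0.5 kcal/mol; and the trifluoromethyl member keeps the lower reaction energy from the gas phase to the conductor-like model of toluene.

How often such an estimate holds was counted on some computed cases of the class; for further cases it may hold less often.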